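What happens at each atom when this four-membered ring opens, and which groups sit where? Start with the groups around the reacting atoms in the labelled drawing: `CC(C)(C)[C@H:7]1[CH:3]=[C:4](C(F)(F)F)[O:1]1>>CC(C)(C)/[CH:7]=[CH:3]/[C:4](C(F)(F)F)=[O:1]`. As drawn, from left to right, this step is a four-electron ring opening of a 2H-oxete. The reactant has a four-membered ring made of O1, C4, C3 and C7, with one double bond in it, between C3 and C4. C7 is the saturated ring carbon: it carries a tert-butyl group and a hydrogen, and it is a stereocentre as drawn. C4 carries the trifluoromethyl group, and C3, between C4 and C7, carries a hydrogen. O1 is bonded to C4 and C7 and has no substituent. The product is an open chain, a trifluoromethyl ketone with a carbon-carbon double bond next to its carbonyl group. O1-C7 breaks, and this opens the ring. O1-C4 rises to a double bond, the carbonyl group of the product. C4-C3 drops to a single bond. C3-C7 rises to a double bond, drawn trans, with the tert-butyl group and C4 on opposite sides. In the product, C7 is no stereocentre. A solvent model enters by single points alone, on the geometries optimised in the gas phase; a barrier is counted from the reactant at its lowest located minimum; one level serves throughout, B3LYP-D3(BJ)/def2-SVP, and the energies are electronic. This step has a barrier of 22.7 kcal/mol in the gas phase and one of 20.4 kcal/mol in a conductor-like polarizable continuum model of acetonitrile, a shift of -2.3 kcal/mol with the change of medium. With 318 steps of this class counted, this change of medium moves the barrier by -1.7 kcal/mol in the median; -2.4 kcal/mol to -0.8 kcal/mol covers eight of ten steps; this step is one of the counted; it lies within that span. As for a further step of this class, take 1.7 kcal/mol off its barrier in the gas phase to estimate the one in the conductor-like model of acetonitrile; the margin that goes with the estimate is 0.9 kcal/mol (so far does the span reach from its median); what the margin covers is the shift's spread among the counted steps, not a model's error; the margin of this class is larger than half of its median shift (0.9 kcal/mol against 1.7 kcal/mol): in eight of ten counted steps the barrier shifts the same way, by -2.4 kcal/mol at one end and -0.8 kcal/mol at the other. With this step's own numbers the rule reads 22.7 kcal/mol less 1.7 kcal/mol, or 21.0 kcal/mol, while the conductor-like model of acetonitrile gives 20.4 kcal/mol, a distance of 0.6 kcal/mol, inside the margin; the barrier in the gas phase, left as it is, lies 2.3 kcal/mol from the value computed in the conductor-like model of acetonitrile.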